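Take the reaction as drawn and start with what sits on the reacting atoms: `C[C@:1]12[C@@H]([N+](=O)[O-])[C@H](C3CC3)[C@H:2]([N:7]=[N:4]1)[N:8]=[N:3]2>>C[C:1]1=[N:4][N:7]=[CH:2][C@@H](C2CC2)[C@@H]1[N+](=O)[O-].[N:8]#[N:3]`. You see that C1 carries a methyl group, while C2 carries a hydrogen. The carbon next to C1 bears the nitro group, and the carbon next to C2 bears the cyclopropyl group. Two azo bridges, N3-N8 and N7-N4, span C1 and C2.

The step drawn here, read from left to right, is a retro-Diels-Alder loss of dinitrogen from the bicyclic adduct of an azine and an alkene.

What has to change? C1-N3 and N8-C2 break, and N3-N8 rises to a triple bond as dinitrogen leaves. C1-N4 and C2-N7 each rise to a double bond, while N7-N4 drops to a single bond.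

What would you predict from these structures alone? The forecaster reasoned that both breaking bonds should stretch in concert without charge building up. It thought these carbon-nitrogen single bonds would be weak. It argued that the remaining azo bridge should stabilise the transition state by conjugation. The nitro and cyclopropyl groups should exert only small inductive effects. The forecaster reasoned that the triple bond of dinitrogen and a conjugated azine should outweigh the loss of two carbon-nitrogen single bonds.

Now, how high is the saddle point? Unless the sentence names something else, read every energy as electronic energy at ωB97M-V/def2-TZVP on geometries from B3LYP-D3(BJ)/def2-SVP in the gas phase and every barrier as measured from the reactant at its lowest located minimum. The calculation finds a barrier of 11.9 kcal/mol above the reactant at its lowest located minimum, in electronic energy at ωB97M-V/def2-TZVP//B3LYP-D3(BJ)/def2-SVP in the gas phase. The blind forecast of 21.0 kcal/mol for the barrier in electronic energy above the reactant at its lowest located minimum at ωB97M-V/def2-TZVP//B3LYP-D3(BJ)/def2-SVP in the gas phase turned out 9.1 kcal/mol too high.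

Does the kind of energy matter? Let us walk through the kinds one at a time. Zero-point energy comes in with a barrier of 10.1 kcal/mol above the reactant at its lowest located minimum, in electronic energy with zero-point energy at ωB97M-V/def2-TZVP//B3LYP-D3(BJ)/def2-SVP in the gas phase. Enthalpy comes next, with a barrier of 10.3 kcal/mol above the reactant at its lowest located minimum, in enthalpy at ωB97M-V/def2-TZVP//B3LYP-D3(BJ)/def2-SVP in the gas phase.

The free energy of activation is the difference in free energy between the transition state and the reactant, and it is the quantity that enters the rate. The harmonic treatment gives a barrier of 9.9 kcal/mol above the reactant at its lowest located minimum, in free energy (harmonic, 1 atm) at ωB97M-V/def2-TZVP//B3LYP-D3(BJ)/def2-SVP in the gas phase. The low modes after Grimme give a barrier of 9.9 kcal/mol above the reactant at its lowest located minimum, in free energy (low modes after Grimme, 1 atm) at ωB97M-V/def2-TZVP//B3LYP-D3(BJ)/def2-SVP in the gas phase. Changing the standard state brings a barrier of 9.9 kcal/mol above the reactant at its lowest located minimum, in free energy (harmonic, 1 M) at ωB97M-V/def2-TZVP//B3LYP-D3(BJ)/def2-SVP in the gas phase, and with the low modes after Grimme you read a barrier of 9.9 kcal/mol above the reactant at its lowest located minimum, in free energy (low modes after Grimme, 1 M) at ωB97M-V/def2-TZVP//B3LYP-D3(BJ)/def2-SVP in the gas phase.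

From where is the count made? The path offers a zero of its own, and from there you read a barrier of 11.9 kcal/mol above the minimum at the reactant end of the path, in electronic energy at ωB97M-V/def2-TZVP//B3LYP-D3(BJ)/def2-SVP in the gas phase.

Where does the step lead? The path ends with a reaction energy of -39.4 kcal/mol between the minima at the two ends of the path, in electronic energy at ωB97M-V/def2-TZVP//B3LYP-D3(BJ)/def2-SVP in the gas phase. The same two minima also show a reaction energy of -37.4 kcal/mol between the minima at the two ends of the path, in electronic energy at B3LYP-D3(BJ)/def2-SVP in the gas phase. The separate molecules show a reaction energy of -37.4 kcal/mol between the separate, relaxed molecules of the two sides, in electronic energy at ωB97M-V/def2-TZVP//B3LYP-D3(BJ)/def2-SVP in the gas phase. The blind forecast of -48.0 kcal/mol for the reaction energy in electronic energy between the separate, relaxed molecules of the two sides at ωB97M-V/def2-TZVP//B3LYP-D3(BJ)/def2-SVP in the gas phase turned out 10.6 kcal/mol too low.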